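`F[C:2]1=[CH:9][C@@H:3](c2ccccc2)[N:5]=[N:7][CH2:4]1>>F[C:2](/[CH:9]=[CH:3]/c1ccccc1)=[CH2:4].[N:5]#[N:7]`

`N#CC[C:2]1=[CH:9][C@@H:3](c2ccccc2)[N:5]=[N:7][CH2:4]1>>N#CC[C:2](/[CH:9]=[CH:3]/c1ccccc1)=[CH2:4].[N:5]#[N:7]`

The pair shown is made of two reactions of a single class: each time, from left to right as drawn, a retro-Diels-Alder loss of dinitrogen from a 3,6-dihydropyridazine to a diene.

The single change between the two structures is the group on C2: a fluorine atom in the fluoro member, a cyanomethyl group in the cyanomethyl member. Each left-hand side is one molecule, a six-membered ring holding one nitrogen-nitrogen double bond and one carbon-carbon double bond. The ring runs C2, C9, C3, N5, N7, C4, with a phenyl group on C3 and C4 as a methylene unit. Each right-hand side is two molecules: dinitrogen and an open-chain diene, with the phenyl group on C3 at one end of the chain and C4 as the methylene end at the other. Two bonds break, C3-N5 and C4-N7, and the ring opens. N7-N5 is a double bond on the left-hand side and a triple bond on the right-hand side. C3-C9 and C2-C4 rise to double bonds, and C9-C2 drops to a single bond. The changed group stands on C2 on both sides, so it sits on an atom whose bonds change. On the left-hand side C2 is next to C4, the carbon that holds the bond to N7. On the right-hand side C2 is an inner carbon of the diene, between C4 and C9. In the fluoro member the fluorine is bonded directly to C2; in the cyanomethyl member a methylene carbon is bonded to C2, and the cyano group stands on that methylene carbon.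

At neither level is a structure relaxed again: reactants and products stand as optimised at B3LYP-D3(BJ)/def2-SVP; a difference of 1.0 kcal/mol or less is too close to call; above that, the lower reaction energy is the more negative or less positive one; for both members the reaction energy is taken between the separate, relaxed molecules of the two sides, right-hand side less left-hand side; only the level changes; the reaction energies stay electronic and in the gas phase. Taken at B3LYP-D3(BJ)/def2-SVP, the reaction energy is -39.9 kcal/mol in the fluoro member's case and -36.8 kcal/mol in the cyanomethyl member's; the fluoro member's reaction energy is the lower of the two, by 3.1 kcal/mol. For the reaction energy at B3LYP-D3(BJ)/def2-TZVP the calculation returns -45.6 kcal/mol for the fluoro member and -42.9 kcal/mol for the cyanomethyl member; the fluoro member's reaction energy is the lower of the two, by 2.7 kcal/mol. Subtracting the fluoro member's reaction energy from the cyanomethyl member's gives the energy of a formal exchange: the cyanomethyl member's reaction forwards, the fluoro member's backwards. Between B3LYP-D3(BJ)/def2-SVP and B3LYP-D3(BJ)/def2-TZVP the shifts in reaction energy are -5.7 kcal/mol for the fluoro member, -6.1 kcal/mol for the cyanomethyl member; the difference reads +3.1 kcal/mol at B3LYP-D3(BJ)/def2-SVP and +2.7 kcal/mol at B3LYP-D3(BJ)/def2-TZVP and so changes by 0.4 kcal/mol. In this class, where 315 pairs of 253 reactions are counted, the median sizes are 6.1 kcal/mol for the shift of a reaction energy and 0.3 kcal/mol for the change of a difference; in eight pairs out of ten the change stays at 0.7 kcal/mol or less; a lower member can be named at B3LYP-D3(BJ)/def2-SVP in 240 pairs: at B3LYP-D3(BJ)/def2-TZVP the same member is lower in 224, the other in none, and the call is too close in 16; this pair is one of the pairs counted for the class. On a further pair from this class, carry the difference at B3LYP-D3(BJ)/def2-SVP over unchanged; eight times out of ten the difference at B3LYP-D3(BJ)/def2-TZVP lies within 0.7 kcal/mol of that; in 224 of the 240 ranked pairs the lower member stays the same; single reaction energies are shifted at least twice as much, 6.1 kcal/mol against 0.3 kcal/mol in the median; the 0.7 kcal/mol reflects how the differences scatter, not how accurate either level is. Held against that rule, this pair's difference changes by 0.4 kcal/mol, within the rule's 0.7 kcal/mol; and the fluoro member keeps the lower reaction energy from B3LYP-D3(BJ)/def2-SVP to B3LYP-D3(BJ)/def2-TZVP.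

How often such an estimate holds was counted on some computed cases of the class; for further cases it may hold less often.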